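Which bonds have to be made and broken in `N#CC1CCC[C:3](=[O+:8][O-:9])CCC1>>N#CC1CCC[C:3]2(CCC1)[O:8][O:9]2`? C3-O9 forms. C3-O8 drops to a single bond. The formal charges on O8 and O9 are gone in the product, and the drawing marks no bond as broken. The product as drawn holds a three-membered ring of one carbon and two oxygens, sharing one carbon with the eight-membered ring that bears the cyano group. The step drawn here, read from left to right, is a closure of a carbonyl oxide to a dioxirane.

Two things are open. How high is the saddle point on the way to that new ring? And how many different numbers can honestly be called its barrier? What has to be fixed before any of them is quoted? The setting, unless another is named: electronic energy, ωB97M-V/def2-TZVP//B3LYP-D3(BJ)/def2-SVP, the gas phase, with a barrier measured from the reactant at its lowest located minimum.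

Start from the bare electronic energy: the calculation finds a 23.9 kcal/mol barrier at ωB97M-V/def2-TZVP//B3LYP-D3(BJ)/def2-SVP in the gas phase, in electronic energy, above the reactant at its lowest located minimum. What do the vibrations change? The zero-point correction brings a 22.7 kcal/mol barrier at ωB97M-V/def2-TZVP//B3LYP-D3(BJ)/def2-SVP in the gas phase, in electronic energy with zero-point energy, above the reactant at its lowest located minimum. What of enthalpy? The saddle point stands at a 22.6 kcal/mol barrier at ωB97M-V/def2-TZVP//B3LYP-D3(BJ)/def2-SVP in the gas phase, in enthalpy, above the reactant at its lowest located minimum. And free energy, with every mode treated as harmonic? Here the step has a 22.7 kcal/mol barrier at ωB97M-V/def2-TZVP//B3LYP-D3(BJ)/def2-SVP in the gas phase, in free energy (harmonic, 1 atm), above the reactant at its lowest located minimum. How much hangs on the low modes? The alternative treatment gives a 22.8 kcal/mol barrier at ωB97M-V/def2-TZVP//B3LYP-D3(BJ)/def2-SVP in the gas phase, in free energy (low modes after Grimme, 1 atm), above the reactant at its lowest located minimum.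

One convention remains to be checked. The standard state names the reference at which a species is taken to stand when its free energy is quoted: a set concentration for a dissolved species, a set pressure for a gas. The change of standard state brings a 22.7 kcal/mol barrier at ωB97M-V/def2-TZVP//B3LYP-D3(BJ)/def2-SVP in the gas phase, in free energy (harmonic, 1 M), above the reactant at its lowest located minimum. With the low modes handled the alternative way, the step has a 22.8 kcal/mol barrier at ωB97M-V/def2-TZVP//B3LYP-D3(BJ)/def2-SVP in the gas phase, in free energy (low modes after Grimme, 1 M), above the reactant at its lowest located minimum. And what does a change of kind do at the level that made the geometries? There, at B3LYP-D3(BJ)/def2-SVP in the gas phase, free energy (harmonic, 1 atm) in place of electronic energy lowers the barrier, counted from the reactant at its lowest located minimum, by 1.2 kcal/mol.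

Does the barrier depend on the functional and basis set applied to those structures? To check, with the saddle point and the minima on both sides kept as optimised at B3LYP-D3(BJ)/def2-SVP, the barrier in electronic energy above the reactant at its lowest located minimum in the gas phase comes to 26.9 kcal/mol at B3LYP-D3(BJ)/def2-SVP, 26.2 kcal/mol at M06-2X/6-311+G(d,p), 28.4 kcal/mol at PBE0-D3(BJ)/def2-SVP, 27.7 kcal/mol at ωB97X-D/def2-SVP and 23.9 kcal/mol at ωB97M-V/def2-TZVP. What does each change against the level of the geometries? First, going from B3LYP-D3(BJ)/def2-SVP to M06-2X/6-311+G(d,p)//B3LYP-D3(BJ)/def2-SVP, in electronic energy in the gas phase, moves the barrier, counted from the reactant at its lowest located minimum, by 0.7 kcal/mol: the two values count as about the same. Then, going from B3LYP-D3(BJ)/def2-SVP to PBE0-D3(BJ)/def2-SVP//B3LYP-D3(BJ)/def2-SVP, in electronic energy in the gas phase, raises the barrier, counted from the reactant at its lowest located minimum, by 1.5 kcal/mol. Finally, going from B3LYP-D3(BJ)/def2-SVP to ωB97X-D/def2-SVP//B3LYP-D3(BJ)/def2-SVP, in electronic energy in the gas phase, moves the barrier, counted from the reactant at its lowest located minimum, by 0.8 kcal/mol: the two values count as about the same.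

Where does the step lead? The closure has a reaction energy of -16.7 kcal/mol at B3LYP-D3(BJ)/def2-SVP in the gas phase, in electronic energy, between the minima at the two ends of the path. It has a reaction energy of -21.4 kcal/mol at ωB97M-V/def2-TZVP//B3LYP-D3(BJ)/def2-SVP in the gas phase, in electronic energy, between the minima at the two ends of the path.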